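The forecaster could see the drawn structures and the bonds that change; it could see no number of the calculation. The drawing in front of it was `O=C1C[N@+:7]([CH2:2][CH:5]=[CH2:6])([O-:1])[C@H](Cc2c[nH]c3ccccc23)CN1Cc1cc(C(F)(F)F)cc(C(F)(F)F)c1>>FC(c1cc(cc(c1)CN1C[C@H]([N:7](CC1=O)[O:1][CH2:6][CH:5]=[CH2:2])Cc1c2c([nH]c1)cccc2)C(F)(F)F)(F)F`. As drawn, the step is a [2,3]-sigmatropic shift of an N-allyl amine oxide.

In the reactant N7 carries a formal positive charge. It bears O1, with a formal negative charge, and it bears the allyl group through C2. One ring methylene on N7 stands next to the lactam carbonyl. In the product O1 bridges N7 and C6, and both formal charges are gone. C6-O1 forms, C2-N7 breaks, C5-C2 rises to a double bond and C6-C5 becomes single.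

The forecaster reasoned that the carbonyl would make the ring amine a better leaving group. It expected this to ease cleavage of C2-N7. The forecaster thought the oxide oxygen strongly nucleophilic, and it expected that to help as well. The forecaster judged that a contact between the indole hydrogen and O1 could raise the barrier slightly. The forecaster concluded that the points in favour of an easy step would outweigh that contact.

For the transition state, the forecaster pictured only partial cleavage of C2-N7 because it expected an early transition state. It expected C6-O1 to be somewhat the longer of the two distances. The forecaster assumed that oxygen attack on the neutral alkene end would be less far on than the cleavage.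

Now the calculation. Gas-phase electronic energy is meant, counted from the starting minimum, where nothing else is named. The structures and energies were taken from a neural network potential named OrbMol v2.

The climb comes out as a barrier of 22.9 kcal/mol, and the blind guess of 16.0 kcal/mol for the barrier proved 6.9 kcal/mol too low. The balance of the whole step is a reaction energy of -14.0 kcal/mol from start to end of the path. The path started from one initial conformer.

Next, the bonds themselves. The Wiberg bond orders stem from GFN2-xTB. The two bonds drawn as forming and breaking show a bond order of 0.45 for C6-O1 at the saddle and a bond order of 0.36 for C2-N7. Within the allyl carbons the computed structure has a bond order of 1.48 for C5-C2 and a bond order of 1.42 for C6-C5.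

Distances give the same structure in ångströms. The bond that breaks shows a C2-N7 length of 1.52 Å at the reactant end. Against that stands a C2-N7 distance of 1.98 Å at the transition state, and the guess of 1.95 Å for C2-N7 proved 0.03 Å too short. For the bond that forms, the computed structure has a C6-O1 length of 1.43 Å at the path's end. Beside it stands a C6-O1 distance of 1.93 Å in the transition structure, and the forecast of 2.10 Å for C6-O1 proved 0.17 Å too long. The potential approximates ωB97M-V with def2-TZVPD. The energy of the saddle point was lowered by three tenths of a kcal/mol, a shift fitted to DFT on like steps.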